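The question is how high the barrier of this step stands at each level of theory on the same geometries, and how far it lies at each level from the barrier at the level that optimised those geometries. The reaction as drawn is `[cH:6]1[cH:2][cH:3][n:8][n:5][cH:11]1.CO/[CH:9]=[CH:4]/C#N>>CO[C@H:9]1[C@@H:3]2[CH:2]=[CH:6][C@@H:11]([N:5]=[N:8]2)[C@@H:4]1C#N`, and the groups can be read off it directly: on the alkene, C9 carries the methoxy group and C4 the cyano group, while each of these carbons also bears one hydrogen. In the six-membered ring, C3 stands next to N8 and C11 next to N5, and the two nitrogens are bonded to each other. C3-C9 and C11-C4 are the two bonds that form. C9-C4 drops to a single bond, and N8-N5 rises to a double bond.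

The step drawn here, read from left to right, is a Diels-Alder reaction of an azine with an alkene or allene.

The saddle point and the minima on both sides were optimised at B3LYP-D3(BJ)/def2-SVP in gas phase, and every other level is a single point on those geometries. What follows is electronic energy at B3LYP-D3(BJ)/def2-SVP in the gas phase, with each barrier counted from the separated molecules, wherever nothing else is named. How high is the barrier to forming C3-C9 and C11-C4? The calculation gives a barrier of 29.7 kcal/mol at B3LYP-D3(BJ)/def2-SVP in the gas phase, in electronic energy, above the separated molecules. Beside it stands a 2.3 kcal/mol reaction energy at B3LYP-D3(BJ)/def2-SVP in the gas phase, in electronic energy, between the separate, relaxed molecules of the two sides.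

What happens when the dispersion term is taken away? That single point comes to a barrier of 39.7 kcal/mol at B3LYP/def2-SVP//B3LYP-D3(BJ)/def2-SVP in the gas phase, in electronic energy, above the separated molecules. With it comes an 11.2 kcal/mol reaction energy at B3LYP/def2-SVP//B3LYP-D3(BJ)/def2-SVP in the gas phase, in electronic energy, between the separate, relaxed molecules of the two sides. At B3LYP-D3(BJ)/def2-SVP, in electronic energy, the D3(BJ) dispersion term lowers the barrier, counted from the separated molecules, by 10.0 kcal/mol.

Now the basis set changes, and the dispersion term stays out. This single point yields a barrier of 39.2 kcal/mol at B3LYP/6-31G(d)//B3LYP-D3(BJ)/def2-SVP in the gas phase, in electronic energy, above the separated molecules. Paired with it is a 10.0 kcal/mol reaction energy at B3LYP/6-31G(d)//B3LYP-D3(BJ)/def2-SVP in the gas phase, in electronic energy, between the separate, relaxed molecules of the two sides. How far does that barrier lie from the geometry's own level? Set against B3LYP-D3(BJ)/def2-SVP, B3LYP/6-31G(d)//B3LYP-D3(BJ)/def2-SVP raises the barrier, counted from the separated molecules, by 9.5 kcal/mol; both barriers are in electronic energy in the gas phase.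

The dispersion term now returns on that basis set. The barrier here is a barrier of 29.2 kcal/mol at B3LYP-D3(BJ)/6-31G(d)//B3LYP-D3(BJ)/def2-SVP in the gas phase, in electronic energy, above the separated molecules. Alongside it stands a 1.1 kcal/mol reaction energy at B3LYP-D3(BJ)/6-31G(d)//B3LYP-D3(BJ)/def2-SVP in the gas phase, in electronic energy, between the separate, relaxed molecules of the two sides. Set against B3LYP-D3(BJ)/def2-SVP, B3LYP-D3(BJ)/6-31G(d)//B3LYP-D3(BJ)/def2-SVP moves the barrier, counted from the separated molecules, by 0.5 kcal/mol: the two values count as about the same; both barriers are in electronic energy in the gas phase.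

A different functional comes next, on the same basis set. It gives a barrier of 28.9 kcal/mol at M06-2X/6-31G(d)//B3LYP-D3(BJ)/def2-SVP in the gas phase, in electronic energy, above the separated molecules. Beside that value stands a -5.4 kcal/mol reaction energy at M06-2X/6-31G(d)//B3LYP-D3(BJ)/def2-SVP in the gas phase, in electronic energy, between the separate, relaxed molecules of the two sides. Set against B3LYP-D3(BJ)/def2-SVP, M06-2X/6-31G(d)//B3LYP-D3(BJ)/def2-SVP moves the barrier, counted from the separated molecules, by 0.8 kcal/mol: the two values count as about the same; both barriers are in electronic energy in the gas phase.

The last level brings a further functional and a further basis set. Its single point comes to a barrier of 32.7 kcal/mol at ωB97X-D/6-311+G(d,p)//B3LYP-D3(BJ)/def2-SVP in the gas phase, in electronic energy, above the separated molecules. With it comes a -2.5 kcal/mol reaction energy at ωB97X-D/6-311+G(d,p)//B3LYP-D3(BJ)/def2-SVP in the gas phase, in electronic energy, between the separate, relaxed molecules of the two sides. What is the shift at this last level? Set against B3LYP-D3(BJ)/def2-SVP, ωB97X-D/6-311+G(d,p)//B3LYP-D3(BJ)/def2-SVP raises the barrier, counted from the separated molecules, by 3.0 kcal/mol; both barriers are in electronic energy in the gas phase.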